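What does the drawing itself settle, before any number is allowed in? The methyl member is `CCOC(=O)[N-:5]/[N+:2](C)=[N:9]/C.C[C:7]#[CH:3]>>CCOC(=O)[N:5]1[N:2](C)[N:9](C)[CH:3]=[C:7]1C`. N5 carries the ester group and a formal negative charge, N2 carries a methyl group and a formal positive charge, and N9 carries a methyl group of its own. On the alkyne, C3 bears a hydrogen and C7 bears the group that varies. The other member, `CCOC(=O)[N-:5]/[N+:2](C)=[N:9]/C.FC(F)(F)[C:7]#[CH:3]>>CCOC(=O)[N:5]1[N:2](C)[N:9](C)[CH:3]=[C:7]1C(F)(F)F`, has a trifluoromethyl group at that place. The varied group sits directly on C7, an atom that gains a bond. N9-C3 forms, N5-C7 forms, C3-C7 drops to a double bond, N9-N2 drops to a single bond, and a ring of five atoms closes.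

What should such a change do? From the structures one would expect the nitrogen chain, with its formal negative charge on N5, to act as the nucleophilic partner. The forecaster reasoned that charge would flow from it into the empty orbital of the triple bond. It expected a methyl group to raise that orbital slightly, and it expected a trifluoromethyl group to pull it down much further. The forecaster judged that placing the group on the carbon bonded by N5 would trim this advantage but not reverse it. The forecaster concluded that the trifluoromethyl alkyne would have the lower barrier and that the gap would be clear.

What follows is electronic energy at ωB97M-V/def2-TZVP on geometries from B3LYP-D3(BJ)/def2-SVP in the gas phase wherever nothing else is named, with each barrier counted from the separated molecules. The blind forecast that the trifluoromethyl member would have the lower barrier holds: the barrier in electronic energy above the separated molecules at ωB97M-V/def2-TZVP//B3LYP-D3(BJ)/def2-SVP in the gas phase for the methyl member, 12.1 kcal/mol, is higher than that for the trifluoromethyl member, 7.7 kcal/mol. On the size of the gap, the blind forecast of 4.0 kcal/mol for the gap by which the trifluoromethyl member would lie below the other, both barriers taken in electronic energy above the separated molecules at ωB97M-V/def2-TZVP//B3LYP-D3(BJ)/def2-SVP in the gas phase, came out 0.4 kcal/mol too small, which counts as a hit. Read from one member to the other, the barrier in electronic energy above the separated molecules at ωB97M-V/def2-TZVP//B3LYP-D3(BJ)/def2-SVP in the gas phase of the methyl member lies 4.4 kcal/mol above that of the trifluoromethyl member.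

Does that gap depend on the level used for the energies? At the geometry's own level, the barrier in electronic energy above the separated molecules at B3LYP-D3(BJ)/def2-SVP in the gas phase for the methyl member, 6.0 kcal/mol, is higher than that for the trifluoromethyl member, 2.0 kcal/mol. And where does each member end up? The reaction energy in electronic energy between the separate, relaxed molecules of the two sides at ωB97M-V/def2-TZVP//B3LYP-D3(BJ)/def2-SVP in the gas phase for the methyl member, -62.3 kcal/mol, is higher than that for the trifluoromethyl member, -65.9 kcal/mol.

What remains to be known is how far each new bond has come and where the charge sits at each transition state. By bond order is meant the Wiberg bond order in the IAO basis, by charge the IAO charge, at B3LYP-D3(BJ)/def2-SVP. How far have N9-C3 and N5-C7 come in each member? The two members are about the same in the share of its change in bond order that N9-C3 has made, the share of its change in bond order that N5-C7 has made and the charge on N9, all at the transition state. As for the place on the path, the transition state is early in both members.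

The change was made on C7. What charge does that atom hold at the transition state? The charge on C7 at the transition state of the methyl member, 0.01 e, is more positive than that at the transition state of the trifluoromethyl member, -0.12 e. Across the forming bond, the calculation has N5 with a charge of -0.29 e at the transition state of the methyl member and N5 with a charge of -0.27 e at the transition state of the trifluoromethyl member. What about C3, the carbon that N9 joins? The charge on C3 at the transition state of the methyl member, -0.23 e, is more negative than that at the transition state of the trifluoromethyl member, -0.15 e.

Does the charge on C3 go along with the barrier in this pair?

In this pair the lower barrier in electronic energy above the separated molecules at ωB97M-V/def2-TZVP//B3LYP-D3(BJ)/def2-SVP in the gas phase goes with the less negative charge on C3 at the transition state.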